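At the reactant end nothing has changed yet, and two molecules lie side by side in a complex. One is `CC(C)(C)[N+:6](=[CH2:5])[O-:4]`. Its nitrogen N6 carries a tert-butyl group and a formal positive charge, it is drawn with a double bond to the methylene carbon C5, and it is bonded to O4, which holds the formal negative charge. The other molecule is `Br[C:8]#[CH:9]`, an alkyne with bromine on C8 and a hydrogen on C9.

The product is `CC(C)(C)[N:6]1[CH2:5][C:8](Br)=[CH:9][O:4]1`, a ring of five atoms as drawn: O4, N6, C5, C8 and C9. Reading the two drawings against each other shows what has to happen. C5-C8 forms. O4-C9 forms. C5-N6 drops to a single bond, and the triple bond C8-C9 ends as a double bond that still bears the bromine on C8. The formal charges on N6 and O4 are gone in the product. So the bromine-bearing carbon goes to the methylene end and the unsubstituted alkyne carbon goes to oxygen.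

That leaves several things open for someone planning this cycloaddition. How high is the climb out of the complex? Where on the path does the top lie? Is there any stop on the way, or does the ring close in a single pass? And how do the two new bonds stand at given points of the path?

Two conventions come in here: unless something else is named, an energy here is an electronic energy at B3LYP-D3(BJ)/def2-SVP in the gas phase, and a barrier is counted from the complex of the two partners, and bond orders are Wiberg bond orders in the IAO basis.

On the question of a stop on the way, the path runs in one stage.

Now to the climb, with an eye on the two gaps that have to close, carbon to carbon and oxygen to carbon. 24% into the stretch of the path in which the bonds change, the electronic energy at B3LYP-D3(BJ)/def2-SVP in the gas phase stands at 13.7 kcal/mol above the complex of the two partners; C5-C8 is 2.35 Å long (bond order 0.19), O4-C9 is 2.26 Å long (0.19).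

The next thing to look for is the top itself. In the calculation, the transition state lies at 36% of the stretch of the path in which the bonds change, and judged by how far the bond changes have come, the transition state is early. For the height of that point the computed path has a barrier of 15.3 kcal/mol in electronic energy above the complex of the two partners at B3LYP-D3(BJ)/def2-SVP in the gas phase. Energies recomputed on the same geometries yield a barrier of 18.4 kcal/mol in electronic energy above the complex of the two partners at ωB97M-V/def2-TZVP//B3LYP-D3(BJ)/def2-SVP in the gas phase.

How do the two new bonds pass their midpoints? According to the bond orders, C5-C8 is half changed at 47% of the stretch of the path in which the bonds change, and O4-C9 is half changed at 58% of that stretch.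

What remains is the far side of the top, where the same two distances and the energy are worth reading again. 77% into the stretch of the path in which the bonds change, the electronic energy at B3LYP-D3(BJ)/def2-SVP in the gas phase stands at 11.4 kcal/mol below the complex of the two partners; C5-C8 is 1.64 Å long (bond order 0.89), O4-C9 is 1.77 Å long (0.77).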